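One partner, `C[CH:7]=[N+:5]=[N-:2]`, is the diazo compound. Its carbon C7 carries a methyl group and one hydrogen and is joined by a double bond to N5, which holds the formal positive charge. N5 is joined in turn to the terminal atom N2, which holds the formal negative charge. The other partner, `Fc1ccc(C[C:1]#[CH:6])cc1`, is the alkyne. Its terminal carbon C6 carries one hydrogen. C1, across the triple bond from C6, carries a methylene group, and that methylene group links it to a benzene ring that bears fluorine.

Drawn as one line, the step is `C[CH:7]=[N+:5]=[N-:2].Fc1ccc(C[C:1]#[CH:6])cc1>>C[C@H:7]1[N:5]=[N:2][C:1](Cc2ccc(F)cc2)=[CH:6]1`.

The step drawn here, read from left to right, is a 1,3-dipolar cycloaddition of a diazo compound to an alkyne.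

Two bonds form. C7-C6 links the methyl-bearing carbon to the terminal alkyne carbon, and N2-C1 links the terminal nitrogen to the alkyne carbon that bears the methylene group. The product, `C[C@@H:7]1[CH:6]=[C:1](Cc2ccc(F)cc2)[N:2]=[N:5]1`, holds a ring of five atoms. In that ring C7-N5 drops to a single bond, and C6-C1 is drawn double where it was triple. The methyl group on C7 and the methylene group on C1 take part in no drawn bond change. The fluorine and the benzene ring stand alike on both sides.

The path can now be followed from the reactant end. The setting, unless another is named: electronic energy, B3LYP-D3(BJ)/def2-SVP, the gas phase, with a barrier measured from the complex of the two partners. Charges are IAO charges and bond orders are Wiberg bond orders in the IAO basis.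

The atoms to look at are C7 and C6, and N2 and C1, the two pairs that end up bonded. The point at 3% of the stretch of the path in which the bonds change has an electronic energy at B3LYP-D3(BJ)/def2-SVP in the gas phase of 12.8 kcal/mol above the complex of the two partners, with 2.59 Å for C7-C6 (bond order 0.07), 2.63 Å for N2-C1 (0.06).

Where does the transition state lie? The transition state comes at 29% of the stretch of the path in which the bonds change.

How high is the barrier at that point? The calculation finds a barrier that comes to 18.8 kcal/mol in electronic energy above the complex of the two partners at B3LYP-D3(BJ)/def2-SVP in the gas phase. Beside it stands a barrier that comes to 20.2 kcal/mol in electronic energy above the complex of the two partners at ωB97M-V/def2-TZVP//B3LYP-D3(BJ)/def2-SVP in the gas phase.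

Is this transition state early or late, judged by the bonds that form? Early or late is judged here by the bond orders: on average the two forming bonds have come 25% of their way at the transition state (early under 40%, late over 60%), which makes it early; the place on the way, in per cent of the stretch, is a second measure. The path runs in one stage.

What do C7-C6 and N2-C1 look like towards the close of the stretch? The point at 99% of the stretch of the path in which the bonds change has an electronic energy at B3LYP-D3(BJ)/def2-SVP in the gas phase of 38.4 kcal/mol below the complex of the two partners, with 1.53 Å for C7-C6 (bond order 1.00), 1.57 Å for N2-C1 (0.98).

At 99% of that stretch the path is not yet at its end: the energy there lies 11.6 kcal/mol above the minimum at the product end of the path. Across the step the calculation finds a -50.0 kcal/mol reaction energy in electronic energy between the minima at the two ends of the path at B3LYP-D3(BJ)/def2-SVP in the gas phase.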